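`O=[C:3]=[CH:5]F.COC(=O)[CH:4]=[O:9]`

Two new bonds have to form in this step, C5-C4 and C3-O9, and nothing is broken outright: C5-C3 drops to a single bond, and C4-O9 drops to a single bond. C3 and C5 are the two carbons of the ketene `O=[C:3]=[CH:5]F`; C5 carries the fluorine, and C3 carries the carbonyl oxygen. C4 and O9 are the aldehyde carbon and oxygen of `COC(=O)[CH:4]=[O:9]`, and C4 carries the ester group. The product `COC(=O)[C@H:4]1[O:9][C:3](=O)[C@@H:5]1F` contains a four-membered ring of C3, C5, C4 and O9, with the fluorine and the ester group on neighbouring ring carbons and the carbonyl oxygen still on C3. The saddle point between the two sides has the ester carbonyl group s-trans to the reacting C4-O9 double bond. It and the minima on both sides were optimised at B3LYP-D3(BJ)/def2-SVP, and each further level named below is a single point on those geometries. How high is the barrier to this ring closure, and how much energy does the whole step release? How far does each answer differ from one level to the next?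

Barriers are counted from the separated molecules; unless something else is named they are given in electronic energy, in the gas phase, at B3LYP-D3(BJ)/def2-SVP. The geometry's own level gives a barrier of 6.1 kcal/mol in electronic energy above the separated molecules at B3LYP-D3(BJ)/def2-SVP in the gas phase. The step as a whole comes out with a reaction energy of -46.6 kcal/mol in electronic energy between the separate, relaxed molecules of the two sides at B3LYP-D3(BJ)/def2-SVP in the gas phase.

On those geometries, the next level gives a barrier of 9.1 kcal/mol in electronic energy above the separated molecules at B3LYP/6-31G(d)//B3LYP-D3(BJ)/def2-SVP in the gas phase. For the whole step, the calculation arrives at a reaction energy of -43.8 kcal/mol in electronic energy between the separate, relaxed molecules of the two sides at B3LYP/6-31G(d)//B3LYP-D3(BJ)/def2-SVP in the gas phase. Set against the starting level, going from B3LYP-D3(BJ)/def2-SVP to B3LYP/6-31G(d)//B3LYP-D3(BJ)/def2-SVP, in electronic energy in the gas phase, raises the barrier, counted from the separated molecules, by 3.0 kcal/mol.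

On the same geometries, the remaining level yields a barrier of 12.4 kcal/mol in electronic energy above the separated molecules at M06-2X/6-311+G(d,p)//B3LYP-D3(BJ)/def2-SVP in the gas phase. The whole step then carries a reaction energy of -46.3 kcal/mol in electronic energy between the separate, relaxed molecules of the two sides at M06-2X/6-311+G(d,p)//B3LYP-D3(BJ)/def2-SVP in the gas phase. Set against the starting level once again, going from B3LYP-D3(BJ)/def2-SVP to M06-2X/6-311+G(d,p)//B3LYP-D3(BJ)/def2-SVP, in electronic energy in the gas phase, raises the barrier, counted from the separated molecules, by 6.3 kcal/mol.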